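The forecaster thought at once that this would be an odd rearrangement with several bonds changing in one go. Let us put the structures on the board and follow that thought. To name the two molecules, partner A is `[CH3:2][CH:5]=[C:1]=N`, which bears C1, C2, H2 and C5, and partner B is `[CH2:7]=[NH:9]`, which bears C7 and N9. As drawn, C2 is the methyl carbon on C5, and C5 is joined to C1, the middle carbon of the cumulated chain. H2 leaves C2, so C2-H2 breaks, and it lands on the nitrogen, so N9-H2 forms. C5-C7 forms between the two molecules, and C2-C1 forms, which closes a three-membered ring in the product `[H]/N=C1\CC1CN`.

Now the reasoning. The forecaster reasoned that no acidifying group would help the hydrogen off the methyl carbon. It reasoned that C2 and C1 both hang on C5 and would have to bend toward each other for the ring closure. The forecaster argued that so much framework moving with no catalytic or polar assistance should cost more than an ordinary pericyclic reaction, and that the barrier should therefore be high. The forecaster expected the small ring to be largely made at the saddle point, with C2 and C1 already drawn close. It expected the bond from C2 to H2 to be stretched but still there. The forecaster assumed that the product would lie above the reactants, and it concluded that the transition state would sit toward the product side.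

We turn to the calculation, geometry before energy. The reacting atoms form a ring of six at the saddle point. For the ring-closing contact, the optimised structure has C2-C1 measuring 2.29 Å at the transition state, against C2-C1 measuring 1.47 Å at the product end of the path. The blind forecast of 2.05 Å for C2-C1 at the transition state is 0.24 Å shorter than the calculated value. The bond that lets the hydrogen go starts with C2-H2 measuring 1.10 Å at the reactant end of the path and the saddle point shows C2-H2 measuring 1.43 Å at the transition state. On this stretch, the forecast of 1.35 Å for C2-H2 is 0.08 Å shorter than the calculated value and counts as a hit. On the other side of the hydrogen we find N9-H2 measuring 1.28 Å, and between the molecules C5-C7 measuring 1.77 Å.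

How far has each bond come? A word on definitions: the charges are IAO charges and the bond orders are of Wiberg's kind, in the IAO basis, at B3LYP-D3(BJ)/def2-SVP. C5-C7 stands at 68% of its change in bond order at the transition state, and C2-C1 stands at 23% of its change in bond order. The small ring is thus less fully made at the saddle point than the forecaster expected. For the hydrogen transfer, C2-H2 and N9-H2 are about equally far along at the transition state. Over the whole set, on average the four forming and breaking bonds stand at 49% of their change in bond order at the transition state. As to where the saddle point sits, the blind forecast that the transition state would be late does not hold: this is a central transition state.

What remains is the height. Our convention: the level is ωB97M-V/def2-TZVP//B3LYP-D3(BJ)/def2-SVP in the gas phase and the energies are given in electronic energy, unless something else is named; a barrier is counted from the complex of the two partners. The two ends of the path are linked by a reaction energy in electronic energy between the minima at the two ends of the path at ωB97M-V/def2-TZVP//B3LYP-D3(BJ)/def2-SVP in the gas phase that comes to -8.4 kcal/mol. At this level and between these minima, the forecaster's assumption that the product would lie above the reactants does not hold. The climb itself comes out as a 60.5 kcal/mol barrier in electronic energy above the complex of the two partners at ωB97M-V/def2-TZVP//B3LYP-D3(BJ)/def2-SVP in the gas phase. Set against that number, the blind forecast of 62.0 kcal/mol for the barrier in electronic energy above the complex of the two partners at ωB97M-V/def2-TZVP//B3LYP-D3(BJ)/def2-SVP in the gas phase lies 1.5 kcal/mol over the calculated value and counts as a hit.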